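The forecaster's opening thought on seeing the structures went to this one drawn step: `C([CH2:8][Br:9])CC[N:4]1CCn2c3ccccc3c(c2[C@H]1c1sccc1)C>>[C@@H]1([N+:4]2([CH2:8]CCC2)CCn2c3c(cccc3)c(C)c12)c1cccs1.[Br-:9]`. The step is a displacement of bromide by an amine of the same chain, which closes a ring. N4 carries a four-carbon chain, and C8 at the far tip of that chain carries Br9. N4-C8 forms and C8-Br9 breaks. The product holds a new five-membered ring. It bears a positive charge, and a bromide ion stands beside it.

The forecaster reasoned that the lone pair on N4 would attack C8 from behind the carbon-bromine bond. It reasoned that two neutral groups would become a cation and an anion. The forecaster argued that in the gas phase only the attraction between those ions would stabilise the separation. The forecaster pictured a late and strongly polarised transition state. It expected a well stretched carbon-bromine bond and a fairly advanced nitrogen-carbon bond. It reasoned that substantial bond formation would be needed to offset the developing charge.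

The four-carbon tether should reach the back of C8 reasonably well. The forecaster thought the angle at C8 would stay somewhat bent away from linear, at a small cost. The forecaster thought the fused ring and the neighbouring thienyl group would make N4 pay a penalty on becoming quaternary. Its alkyl groups should make N4 a good donor, and they should help carry the positive charge. Bromide should be a good leaving group, and nearby polarised hydrogens might give it some extra stabilisation. The forecaster concluded that these points would allow one figure for the barrier and one length for each of the two bonds.

Now to the computed structures. Geometries and energies are those of the neural network potential OrbMol v2. Numbers mean gas-phase electronic energy, measured from the minimum on the reactant side. The calculation arrives at a barrier that comes to 28.6 kcal/mol. The blind forecast of 23.0 kcal/mol for the barrier turned out 5.6 kcal/mol too low. Beside that barrier stands a reaction energy of 0.2 kcal/mol from start to end of the path, the products lying together as an ion pair. The path was followed from one starting conformer.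

Bond orders are Wiberg values, taken from GFN2-xTB. The calculation pairs a bond order of 0.52 for C8-Br9 in the transition structure with a bond order of 0.37 for N4-C8.

Now the lengths. The optimised structure shows C8-Br9 measuring 1.95 Å in the path's first minimum. Next comes C8-Br9 at 2.52 Å at the saddle point. The guess of 2.58 Å for C8-Br9 was 0.06 Å too long. The nitrogen side comes next, with N4-C8 measuring 1.51 Å at the end of the path and N4-C8 at 1.97 Å in the transition structure. The forecast of 2.05 Å for N4-C8 turned out 0.08 Å too long. The potential imitates ωB97M-V with def2-TZVPD. The reaction energy is uphill only because nothing solvates the ions in the gas phase: in a polar solvent such a ring closure runs downhill, to the ammonium salt.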